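Look at the reacting atoms in `[NH:2]=[NH+:4][NH-:7].[CH2:9]=[CH2:3]>>[NH:2]1[NH:4][NH:7][CH2:3][CH2:9]1`, and ask what sits on them. On the left you have `[NH:2]=[NH+:4][NH-:7]`, a chain of three nitrogens, N2, N4 and N7, and each of the three carries one hydrogen. What about the formal charges? N4 bears the plus charge, N7 bears the minus charge, and N2 is neutral, joined to N4 by the double bond. The partner is `[CH2:9]=[CH2:3]`, ethene itself: C9 and C3 are two methylene ends, and each carries two hydrogens. So which substituents stand on the reacting atoms or next to them? None: every open position on these five atoms is taken by hydrogen.

The step drawn here, read from left to right, is a 1,3-dipolar cycloaddition of an azimine to an alkene.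

Now walk through the step. Which bonds must form? Two, both between nitrogen and carbon: N2-C9 forms at one end of the chain, and N7-C3 forms at the other. Which bonds change as drawn? N2-N4 drops to a single bond, and C9-C3 drops to a single bond. Does anything break? Nothing does: the atoms that were joined stay joined, and the two new bonds are added to them. Where do the charges go? Look at `[NH:2]1[NH:4][NH:7][CH2:3][CH2:9]1`: it carries no formal charge, on N4 or on N7. Trace round it and you pass N2, N4, N7, C3 and C9, and C9 joins back to N2, so a ring of five atoms closes, with three nitrogens in a row and two methylene carbons side by side. Each nitrogen still holds its one hydrogen, and each carbon its two. In that ring N4 sits between N2 and N7, while C3 and C9 each have one nitrogen neighbour. At the saddle point the reacting atoms form a ring of five atoms, with the two ends of the chain bridged to the two ends of the alkene. A path leads down from that saddle point to both ends. How far have the two new bonds come there, and where does this step stand among its like?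

Energies are electronic, at B3LYP-D3(BJ)/def2-SVP in the gas phase, counted from the complex of the two partners; how far a bond has come means the share made of its change in Wiberg bond order between the path's two ends. The step has a barrier of 16.1 kcal/mol and a reaction energy of -30.4 kcal/mol. The saddle point has N2-C9 at 2.14 Å (bond order 0.42) and N7-C3 at 2.14 Å (bond order 0.42). The 45 steps of its class, computed alike, have a median of 39% for how far the two forming bonds have come at the saddle point, and eight of ten lie between 35% and 41%; here it is 41% on the mean: this step lies at the upper edge of that span, within a point of its end. These steps split at their median reaction energy, -26.9 kcal/mol: the more downhill half has its saddle points at a median of 38%, the other half at 40%: in this class the bonds have come less far at the saddle points of the more downhill steps; this step is of the more downhill half. Beside two other classes computed alike, from the most downhill on, each with its median reaction energy and the median of how far the bonds have come at its saddle points: 405 steps of the kind a 1,3-dipolar cycloaddition of a sulfine (a thiocarbonyl oxide) to an alkyne: -57.5 kcal/mol, 30%; this step's own class, 45 steps: -26.9 kcal/mol, 39%; 73 steps of the kind a 1,5-shift of an acyl group between the two oxygens of an enol ester of a 1,3-dicarbonyl compound: +0.3 kcal/mol, 50%. Eight of ten or more of the steps of this step's class keep within 4 points of its median; allow for as much on a next step of the class; less far the more downhill that next step is. At the more reliable ωB97M-V/def2-TZVP the median reaction energy for the 1,3-dipolar cycloaddition of a sulfine to an alkyne would be about -50 kcal/mol in place of -57.5 kcal/mol.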